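The ring of `O=C1[CH:5]=[CH:8]C(=O)C(F)=C1` is six-membered, with two carbonyl groups opposite each other and two ring double bonds between them. One of these double bonds carries the fluorine. The other is C5-C8, where each carbon holds a hydrogen and sits next to a carbonyl carbon. The partner `C[C:2](=[O:1])[O:9][OH:4]` offers its outer oxygen O4, which bears H4 and is tied to O9. On the way to `O=C1C(F)=CC(=O)[C@@H:5]2[O:4][C@H:8]12` and `C[C:2](=[O:9])[OH:1]`, C5-O4 forms and C8-O4 forms, O4-O9 breaks, O4-H4 breaks and H4-O1 forms.

The forecaster reasoned that the oxygen transfer is electrophilic. It reasoned that the two neighbouring carbonyl groups pull density out of the double bond, so the barrier should lie above that of a simple alkyl-substituted alkene. The fluorine on the distant double bond was expected to add only slightly to this. For the reaction energy the forecaster argued that trading a pi bond and a weak oxygen-oxygen bond for two carbon-oxygen bonds should release much energy. It thought that lost conjugation and the fused three-membered ring would take some of that back.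

A word on bookkeeping comes before any value: barriers are counted from the separated molecules; unless something else is named they are given in electronic energy, in the gas phase, at ωB97M-V/def2-TZVP//B3LYP-D3(BJ)/def2-SVP. For this oxygen transfer the calculation finds a barrier in electronic energy above the separated molecules at ωB97M-V/def2-TZVP//B3LYP-D3(BJ)/def2-SVP in the gas phase that comes to 29.9 kcal/mol. On the height of the saddle point, the blind forecast of 23.0 kcal/mol for the barrier in electronic energy above the separated molecules at ωB97M-V/def2-TZVP//B3LYP-D3(BJ)/def2-SVP in the gas phase lies 6.9 kcal/mol under the calculated value. The two sides of the equation are separated by a reaction energy of -43.7 kcal/mol in electronic energy between the separate, relaxed molecules of the two sides at ωB97M-V/def2-TZVP//B3LYP-D3(BJ)/def2-SVP in the gas phase. The blind forecast of -47.0 kcal/mol for the reaction energy in electronic energy between the separate, relaxed molecules of the two sides at ωB97M-V/def2-TZVP//B3LYP-D3(BJ)/def2-SVP in the gas phase lies 3.3 kcal/mol under the calculated value.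

Now the kind of energy. As the vibrational ground state comes in, going from electronic energy to electronic energy with zero-point energy at B3LYP-D3(BJ)/def2-SVP in the gas phase lowers the barrier, counted from the separated molecules, by 1.2 kcal/mol. One step on, going from electronic energy to enthalpy at B3LYP-D3(BJ)/def2-SVP in the gas phase lowers the barrier, counted from the separated molecules, by 1.1 kcal/mol. With the entropy term included, going from electronic energy to free energy (harmonic, 1 atm) at B3LYP-D3(BJ)/def2-SVP in the gas phase raises the barrier, counted from the separated molecules, by 9.8 kcal/mol. The treatment after Grimme places each vibration's entropy between that of a harmonic oscillator and that of a free rotor, nearer the rotor the softer the vibration, while zero-point energy and enthalpy stay harmonic. With that treatment and the other standard state the same saddle point has a barrier in free energy (low modes after Grimme, 1 M) above the separated molecules at ωB97M-V/def2-TZVP//B3LYP-D3(BJ)/def2-SVP in the gas phase that comes to 39.5 kcal/mol.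

What remains is the starting point of the count. Quinone and peracid can first settle into a complex, and from there the computed climb is a barrier in electronic energy above the complex of the two partners at ωB97M-V/def2-TZVP//B3LYP-D3(BJ)/def2-SVP in the gas phase that comes to 33.5 kcal/mol.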